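What the forecaster could see was the drawing of the reaction and the list of bonds that change; what it could not see was any energy, length or bond order from the calculation. The reaction as drawn is `[H]/N=[CH:2]\[C@@H:7](C)[C@@H:3](N)[NH:4]C>>C/[CH:7]=[CH:3]\N.[H]/N=[CH:2]\[NH:4]C`.

Read off the drawing, the reactant has a chain of three carbons. C2 carries the imine nitrogen, C7 carries a methyl group, and C3 carries an amino group and the methylamino nitrogen N4. Two molecules leave: `C/[CH:7]=[CH:3]\N`, with C7 and C3 joined by a double bond, and `[H]/N=[CH:2]\[NH:4]C`, with C2 bound to both nitrogens. N4-C2 forms, C7-C2 breaks, C3-N4 breaks, and C3-C7 rises to a double bond. The reacting atoms form a ring of four atoms at the transition state.

From the structures one would expect a four-center cut with all bonds changing evenly to be strongly disfavored. The forecaster reasoned that polarity would rescue the step. The forecaster thought that C2 should be electrophilic and N4 a good nucleophile. It reasoned that the amino group on C3 could take up positive charge as C3-N4 stretched. The forecaster concluded that a neutral fragmentation with this much bond reorganization should still be costly. It expected a barrier above any ordinary polar addition and below a synchronous forbidden process.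

The forecaster expected C3-N4 to be stretched far past a single bond because the amino group should stabilize its heterolysis. The forecaster thought that C7-C2 would lag and be stretched less. The forecaster judged that both breaking bonds would be substantially lengthened while the new N4-C2 bond would be only partly made, and it concluded that the transition state would sit midway along the path, central.

Now to the calculation. Barriers are counted from the minimum at the reactant end of the path; unless something else is named they are given in electronic energy, in the gas phase, at B3LYP-D3(BJ)/def2-SVP. For this fragmentation the calculation gives a 57.7 kcal/mol barrier in electronic energy above the minimum at the reactant end of the path at B3LYP-D3(BJ)/def2-SVP in the gas phase. The blind forecast of 38.0 kcal/mol for the barrier in electronic energy above the minimum at the reactant end of the path at B3LYP-D3(BJ)/def2-SVP in the gas phase was 19.7 kcal/mol too low. The step as a whole has a reaction energy in electronic energy between the minima at the two ends of the path at B3LYP-D3(BJ)/def2-SVP in the gas phase that comes to -2.0 kcal/mol.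

Next, the geometry. Take the carbon-carbon bond that must break: the path starts with C7-C2 measuring 1.52 Å at the reactant end of the path and reaches C7-C2 measuring 1.69 Å at the transition state. The forecast of 1.95 Å for C7-C2 was 0.26 Å too long. The carbon-nitrogen bond that must break goes from C3-N4 measuring 1.46 Å at the reactant end of the path to C3-N4 measuring 2.11 Å at the transition state. The forecast of 2.05 Å for C3-N4 was 0.06 Å too short, which counts as a hit. The new bond on the other side of the ring shows N4-C2 measuring 1.60 Å and N4-C2 measuring 1.37 Å at the product end of the path.

Lengths alone leave open how far each bond has come, so the bond orders are the next thing a chemist would look at. The charges are IAO charges and the bond orders are of Wiberg's kind, in the IAO basis. The saddle point carries a bond order of 0.77 for N4-C2 at the transition state, a bond order of 0.73 for C7-C2 and a bond order of 0.35 for C3-N4. The link between the two carbons of the coming double bond has a bond order of 1.10 for C3-C7.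

Turning to progress, N4-C2 stands at 64% of its change in bond order, and C3-N4 stands at 65% of its change in bond order. For the remaining bond, C7-C2 stands at 26% of its change in bond order, and along the path C7-C2 lags behind C3-N4. Over the whole reaction, the path runs in one stage. On average the three forming and breaking bonds stand at 52% of their change in bond order at the transition state. The blind forecast that the transition state would be central holds: the transition state is central.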